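`CO[C-:5]([CH:9]=[CH2:4])[N+:8]#[C:2]C>>CO[C:5]1=[CH:9][CH2:4][C:2](C)=[N:8]1`

`CC[C-:5]([CH:9]=[CH2:4])[N+:8]#[C:2]C>>CC[C:5]1=[CH:9][CH2:4][C:2](C)=[N:8]1`

As drawn, from left to right, either reaction is a 1,5-electrocyclisation of a C-vinyl nitrile ylide.

One group separates the two reactions: the methoxy member carries a methoxy group on C5, and the ethyl member carries an ethyl group there. The rest of the two drawings is alike. Each reactant is an open chain with a formal negative charge on C5 and a formal positive charge on N8. C5 also bears a vinyl group, made up of C9 and the methylene end C4, while N8 is triple-bonded to C2, which carries a methyl group. In both reactions C2-C4 forms and closes the ring, and no bond breaks as drawn. C5-C9 rises to a double bond and C9-C4 drops to a single bond, and the triple bond at N8 becomes a double bond. The changed group stands on C5, which is neither end of the new bond: N8 lies between C5 and C2, and C9 lies between C5 and C4. Each product is a neutral five-membered ring of one nitrogen and four carbons, and it keeps the changed group on the ring.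

Two barriers that lie 1.0 kcal/mol or less apart count as too close to call; the numbers compared are barriers at B3LYP-D3(BJ)/def2-SVP in the gas phase; either member's barrier starts from the reactant at its lowest located minimum; the geometries come from B3LYP-D3(BJ)/def2-SVP for both kinds of energy, the harmonic frequencies from the same level; a zero-point-corrected energy holds the electronic energy and the zero-point energy of the harmonic vibrations. For the methoxy member the barrier in electronic energy is 10.1 kcal/mol, for the ethyl member it is 13.2 kcal/mol; the gap is 3.1 kcal/mol, and the lower barrier is the methoxy member's. The methoxy member comes to a barrier of 9.8 kcal/mol in the zero-point-corrected energy, the ethyl member to one of 12.7 kcal/mol; between the two lies a gap of 2.9 kcal/mol, the methoxy member being the lower. With the change of the kind of energy the methoxy member's barrier moves by -0.3 kcal/mol and the ethyl member's by -0.5 kcal/mol; the gap, the ethyl member's barrier less the methoxy member's, goes from +3.1 kcal/mol to +2.9 kcal/mol: a move of 0.2 kcal/mol. With 112 pairs of 98 reactions of this class counted, the sizes of the moves have these medians: 0.4 kcal/mol for a barrier, 0.1 kcal/mol for a gap; for eight of ten gaps the move is 0.3 kcal/mol or less; the order that is called in electronic energy, in 57 pairs, stands in the zero-point-corrected energy in 54, is turned round in none and is too close to call in 3; the count takes in this pair too. Where a further pair of the class comes in, take the gap in electronic energy as the estimate of the gap in the zero-point-corrected energy, usually to within 0.3 kcal/mol; a single barrier is another matter: its median move, 0.4 kcal/mol, is at least twice the gap's, 0.1 kcal/mol; none of these numbers says how accurate the harmonic treatment is. This pair's gap moves by 0.2 kcal/mol, within the allowance of 0.3 kcal/mol; the order of the two holds, with the methoxy member the lower in electronic energy as in the zero-point-corrected energy.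

How often such an estimate holds was counted on some computed cases of the class; for further cases it may hold less often.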